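`C[Si](C)(C)[C:1]#[N+:4][O-:2].FC(F)(F)[C:9]#[CH:8]>>C[Si](C)(C)[c:1]1[n:4][o:2][c:9](C(F)(F)F)[cH:8]1`

`Fc1ccc([C:1]#[N+:4][O-:2])cc1.FC(F)(F)[C:9]#[CH:8]>>Fc1ccc(-[c:1]2[n:4][o:2][c:9](C(F)(F)F)[cH:8]2)cc1`

The two reactions drawn here belong to one class: read from left to right, each is a 1,3-dipolar cycloaddition of a nitrile oxide to an alkyne.

Same in both reactions: the alkyne, `FC(F)(F)[C:9]#[CH:8]`, a terminal alkyne with hydrogen on C8 and a trifluoromethyl group on C9. Same too is the reacting part of the other molecule, the nitrile oxide unit: C1 is triple-bonded to N4, N4 carries the formal plus charge, and O2, bonded to N4, carries the formal minus charge. In each reaction two bonds form, C1-C8 and O2-C9. The carbon end of the nitrile oxide joins the alkyne carbon with the hydrogen, and its oxygen end joins the alkyne carbon with the trifluoromethyl group. No bond breaks as drawn; C1-N4 and C8-C9 are triple bonds in the reactants and ring bonds in the products.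

The one change is the group on C1, an atom that gains a bond in the reaction. In the trimethylsilyl member, `C[Si](C)(C)[C:1]#[N+:4][O-:2]`, C1 is bonded straight to a silicon atom carrying three methyl groups. In the 4-fluorophenyl member, `Fc1ccc([C:1]#[N+:4][O-:2])cc1`, C1 is bonded straight to a carbon of a benzene ring, and the fluorine stands para to that carbon. Each product is an isoxazole, a five-membered ring running C1, N4, O2, C9, C8: `C[Si](C)(C)c1cc(C(F)(F)F)on1` for the trimethylsilyl member, `Fc1ccc(-c2cc(C(F)(F)F)on2)cc1` for the 4-fluorophenyl member.

Which barrier is the lower is said only for gaps over 1.0 kcal/mol; all barriers here come from one level, B3LYP-D3(BJ)/def2-SVP, in the gas phase; a barrier means, for both members, the height above the separated molecules; both kinds of energy rest on the geometries computed at B3LYP-D3(BJ)/def2-SVP, and the harmonic frequencies are computed there too; the free energies are for 298.15 K, each molecule taken as an ideal gas at 1 atm; at the saddle point the two molecules move as one: of two molecules' translation and rotation only one molecule's is left, and the free energy counts that loss where the electronic energy does not.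

The trimethylsilyl member comes to a barrier of 13.1 kcal/mol in electronic energy, the 4-fluorophenyl member to one of 9.0 kcal/mol; between the two lies a gap of 4.1 kcal/mol, the 4-fluorophenyl member being the lower.

In free energy one finds a barrier of 23.7 kcal/mol for the trimethylsilyl member and of 20.5 kcal/mol for the 4-fluorophenyl member, a gap of 3.2 kcal/mol with the 4-fluorophenyl member as the lower.

The trimethylsilyl member's barrier moves by +10.6 kcal/mol from electronic energy to free energy, the 4-fluorophenyl member's by +11.5 kcal/mol; with its sign, as the 4-fluorophenyl member's barrier less the trimethylsilyl member's, the gap reads -4.1 kcal/mol and then -3.2 kcal/mol: a move of 0.9 kcal/mol.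

Among 182 counted pairs that 139 reactions of the class form, barriers move by 12.2 kcal/mol in the median, gaps by 0.6 kcal/mol, each taken without its sign; in eight of ten pairs the gap moves by 1.2 kcal/mol at most; of the 99 pairs whose gap is called in electronic energy, the order in free energy is the same in 81, the reverse in 1 and too close to call in 17; this pair is one of those counted.

Turning to a further pair of the class, carry the gap over from electronic energy to free energy unchanged and allow 1.2 kcal/mol, which covers eight cases of ten; a single barrier is another matter: its median move, 12.2 kcal/mol, is at least twice the gap's, 0.6 kcal/mol; these numbers are on the change of the kind of energy alone, not on how true the harmonic treatment is.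

This pair's own move of the gap, 0.9 kcal/mol, lies within the 1.2 kcal/mol that covers eight cases of ten; and the order stands: the lower barrier is the 4-fluorophenyl member's in electronic energy and in free energy.

How often such an estimate holds was counted on some computed cases of the class; for further cases it may hold less often.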